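Exam question: for the reaction `C[S:2]Cc1cccc(F)c1.C#C[CH2:1][Br:3]>>C#C[CH2:1][S@@+:2](C)Cc1cccc(F)c1.[Br-:3]`, how high is the barrier, how long are the two changing bonds at the transition state, and what kind of transition state is it?

The forecaster reasoned that this step would create separated charge out of two neutral molecules. It argued that a polar continuum would be essential for such a step. The forecaster reasoned that the sulfur would be a neutral and fairly soft nucleophile, and that the primary carbon would look unactivated at a glance. The neighbouring alkyne should still lower the barrier relative to a simple alkyl bromide. The fluorine on the ring was thought to be too remote to change the sulfur lone pair much. The forecaster expected the barrier of a sulfide alkylation by an activated primary bromide in a polar medium, and it guessed a figure for that barrier. For the geometry, the forecaster pictured sulfur arriving at one apex of C1 and bromine departing from the other. The carbon-bromine bond should be stretched beyond its normal length, and the sulfur-carbon bond should remain longer than in the product. The forecaster guessed a distance for each of these two bonds. It reasoned that a good leaving group and a moderate nucleophile should give a geometry close to the middle of the path. The forecaster concluded that the transition state would be central.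

As drawn, from left to right, this step is a bimolecular alkylation of a sulfide by an alkyl halide to a sulfonium salt.

Partner A is `C[S:2]Cc1cccc(F)c1`, which bears S2, and partner B is `C#C[CH2:1][Br:3]`, which bears C1 and Br3. As drawn, S2 carries a methyl group and a benzyl group whose ring bears a fluorine, while C1 stands between the alkyne and Br3. S2-C1 forms and C1-Br3 breaks. The drawn products are `C#C[CH2:1][S@@+:2](C)Cc1cccc(F)c1` and `[Br-]`: S2 is now bonded to three carbons and bears the positive charge.

The geometry of the path is the place to begin. In the calculation, the path runs in one stage, and the saddle point has a single imaginary frequency of 324i cm-1. The path opens with C1-Br3 measuring 2.00 Å at the reactant end of the path. The breaking bond then appears as C1-Br3 measuring 2.59 Å at the transition state. The forecast of 2.45 Å for C1-Br3 was 0.14 Å too short, which counts as a hit.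

The forming bond is the second length to look at. The path closes with S2-C1 measuring 1.85 Å at the product end of the path. The optimised saddle point has S2-C1 measuring 2.56 Å at the transition state. The forecast of 2.35 Å for S2-C1 was 0.21 Å too short.

Lengths alone leave open how far each bond has travelled, so bond orders come in here. For these quantities, the bond orders are of Wiberg's kind, in the IAO basis and the charges are IAO charges, at B3LYP-D3(BJ)/ma-def2-SVP (with p functions on hydrogen). The structure carries S2-C1 with a bond order of 0.34 at the transition state and C1-Br3 with a bond order of 0.40. S2-C1 has covered 36% of the way to its product bond order, and C1-Br3 has covered 58% of the way to its product bond order. On average the two forming and breaking bonds stand at 47% of their change in bond order, and the step has a synchronicity of 0.76 at the transition state. The blind forecast that the transition state would be central holds: this is a central transition state.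

The energies remain. The level is PBE0-D3(BJ)/def2-TZVP//B3LYP-D3(BJ)/ma-def2-SVP (with p functions on hydrogen) in a conductor-like polarizable continuum model of acetonitrile and the energies are given in free energy (harmonic, 1 atm), unless something else is named; a barrier is counted from the separated molecules; the geometries were optimised in that medium too. Turning to the orbitals of the two partners, the gap from the HOMO of partner A to the LUMO of partner B at B3LYP-D3(BJ)/ma-def2-SVP (with p functions on hydrogen), 4.8 eV, is smaller than the gap from the HOMO of partner B to the LUMO of partner A at B3LYP-D3(BJ)/ma-def2-SVP (with p functions on hydrogen), 6.8 eV. The cost of deforming them is the next item: the electronic distortion energy of partner B at B3LYP-D3(BJ)/ma-def2-SVP (with p functions on hydrogen) in a conductor-like polarizable continuum model of acetonitrile, 19.4 kcal/mol, is larger than that of partner A, 0.2 kcal/mol. Set against that stands an electronic interaction energy of -12.1 kcal/mol between the two distorted partners at the transition state at B3LYP-D3(BJ)/ma-def2-SVP (with p functions on hydrogen) in a conductor-like polarizable continuum model of acetonitrile. The climb itself, in electronic energy, comes out as a 7.6 kcal/mol barrier in electronic energy above the separated molecules at B3LYP-D3(BJ)/ma-def2-SVP (with p functions on hydrogen) in a conductor-like polarizable continuum model of acetonitrile. The balance between the two sides of the reaction is a -0.7 kcal/mol reaction energy in free energy (harmonic, 1 atm) between the separate, relaxed molecules of the two sides at PBE0-D3(BJ)/def2-TZVP//B3LYP-D3(BJ)/ma-def2-SVP (with p functions on hydrogen) in a conductor-like polarizable continuum model of acetonitrile. The last question is the height of the free-energy barrier. Keeping the structures of the saddle point and of the minima on both sides as B3LYP-D3(BJ)/ma-def2-SVP (with p functions on hydrogen) gave them, the barrier in free energy (harmonic, 1 atm) above the separated molecules in a conductor-like polarizable continuum model of acetonitrile is 18.4 kcal/mol at B3LYP-D3(BJ)/ma-def2-SVP (with p functions on hydrogen), 19.0 kcal/mol at B3LYP-D3(BJ)/def2-TZVP, 27.3 kcal/mol at M06-2X/def2-TZVP, 27.9 kcal/mol at ωB97X-D/def2-TZVP and 22.7 kcal/mol at PBE0-D3(BJ)/def2-TZVP. The blind forecast of 22.0 kcal/mol for the barrier in free energy (harmonic, 1 atm) above the separated molecules at PBE0-D3(BJ)/def2-TZVP//B3LYP-D3(BJ)/ma-def2-SVP (with p functions on hydrogen) in a conductor-like polarizable continuum model of acetonitrile was 0.7 kcal/mol too low, which counts as a hit.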